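Start with the groups that sit on and next to the reacting atoms in this step, as drawn: `[H]/N=[C:3](\C)[NH:8][CH:2](C)[NH2:5]>>[H]/[N:8]=[CH:2]\C.[H]/N=[C:3](\C)[NH2:5]`. In this step a carbon-nitrogen bond forms, two carbon-nitrogen bonds break and a carbon-nitrogen single bond becomes a double bond; the steps of its class, steps that start from one molecule, taken from a public data set and computed anew, all share this pattern of bonds between the same elements. Membership goes by the changing bonds and by which of them share an atom, not by what else the molecule bears; the largest member has 10 non-hydrogen atoms.

What is the one reactant, `[H]/N=[C:3](\C)[NH:8][CH:2](C)[NH2:5]`? It is an open chain built around a nitrogen, N8, which bears one hydrogen and links two carbons, C3 and C2. What does C3 carry besides N8? You find a methyl group and a doubly bound imine nitrogen with its hydrogen, and that makes C3 the carbon of an amidine unit. And C2? It carries a methyl group, one hydrogen and an amino group, whose nitrogen is N5, which means this saturated carbon holds two nitrogens, N5 and N8. Which bonds change? N5-C2 breaks and C3-N8 breaks, while the new bond C3-N5 forms and C2-N8 rises to a double bond. At the saddle point the reacting atoms C3, N8, C2 and N5 form a ring of four atoms. What comes out? You get two molecules: the imine `[H]/[N:8]=[CH:2]\C`, with its new double bond between C2 and N8, and the amidine `[H]/N=[C:3](\C)[NH2:5]`, in which C3 now bears the amino group of N5.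

Both barriers are electronic energies in the gas phase, counted from the minimum at the reactant end of the path, on geometries from B3LYP-D3(BJ)/def2-SVP. -0.8 kcal/mol: by so much this step's barrier moves from B3LYP/def2-SVP, 65.2 kcal/mol, to B3LYP-D3(BJ)/def2-SVP, 64.4 kcal/mol. Among the 162 steps of its class computed alike the median move is -0.7 kcal/mol; between -1.6 kcal/mol and +0.2 kcal/mol lie eight of ten: this step lies inside that span. Here the allowance outweighs the class's median move, -0.7 kcal/mol; what carries over to a next step computed alike is the barrier at B3LYP/def2-SVP plus the class's median, with an allowance of 0.9 kcal/mol, as an estimate of the barrier at B3LYP-D3(BJ)/def2-SVP: it held in eight of ten or more of these steps. Left as it stands, this step's 65.2 kcal/mol at B3LYP/def2-SVP lies 0.8 kcal/mol from its barrier at B3LYP-D3(BJ)/def2-SVP; the sum with the median, 64.5 kcal/mol, is 0.1 kcal/mol off, within the allowance. The 162 steps counted include this step.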